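For the reaction `CCC/[CH:8]=[S+:3]/[O-:2].FC(F)(F)[C:4]#[CH:9]>>CCC[C@@H:8]1[S:3][O:2][C:4](C(F)(F)F)=[CH:9]1`, which bonds change, where does the transition state lie along the path, and how high is the barrier?

C8 carries a propyl chain and one hydrogen and stands in a double bond to S3. S3 carries the formal positive charge and is joined to O2, which carries the formal negative charge. In the alkyne, C4 carries the trifluoromethyl group and stands in a triple bond to C9, which carries one hydrogen. The step drawn here, read from left to right, is a 1,3-dipolar cycloaddition of a sulfine (a thiocarbonyl oxide) to an alkyne.

The product as drawn is a ring of five atoms. Going round that ring from sulfur, S3 is joined to O2, O2 to C4, C4 to C9, C9 to C8, and C8 back to S3. The propyl chain stays on C8 and the trifluoromethyl group stays on C4, so the carbon with the trifluoromethyl group ends up next to oxygen, and the carbon with the propyl chain ends up next to sulfur. Two bonds form: C8-C9 and O2-C4. Each of them joins one end of the unit C8, S3, O2 to one end of the unit C4, C9. C8-S3 drops to a single bond. C9-C4, a triple bond on the left of the arrow, is drawn as a double bond in the ring.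

The structures leave several questions open. Where in the stretch in which the bonds change does the transition state lie? How high is it? Do the bonds change in one stage or in several? At what points do the two new bonds reach the midpoint of their change?

Barriers are counted from the complex of the two partners; unless something else is named they are given in electronic energy, in the gas phase, at B3LYP-D3(BJ)/def2-SVP. Throughout, by bond order is meant the Wiberg bond order in the IAO basis, by charge the IAO charge.

The atoms to look at are the two pairs that must bond, C8 with C9 and O2 with C4. 3% into the stretch of the path in which the bonds change, the electronic energy at B3LYP-D3(BJ)/def2-SVP in the gas phase stands at 6.5 kcal/mol above the complex of the two partners; C8-C9 is 2.63 Å long (bond order 0.07), O2-C4 is 2.50 Å long (0.07).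

The top of the climb is the next place to look at. The transition state comes at 39% of the stretch of the path in which the bonds change, and judged by how far the bond changes have come, the transition state is early. The saddle point has a barrier of 13.4 kcal/mol in electronic energy above the complex of the two partners at B3LYP-D3(BJ)/def2-SVP in the gas phase. Beside it stands a barrier of 20.9 kcal/mol in electronic energy above the complex of the two partners at ωB97M-V/def2-TZVP//B3LYP-D3(BJ)/def2-SVP in the gas phase.

Now the question of stages. Along the path the bonds change in one stage. For the two new bonds, C8-C9 reaches half of its change at 50% of the stretch of the path in which the bonds change, and O2-C4 reaches half of its change at 57% of that stretch.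

The same two pairs of atoms are worth a second look beyond the saddle point. 51% into the stretch of the path in which the bonds change, the electronic energy at B3LYP-D3(BJ)/def2-SVP in the gas phase stands at 10.9 kcal/mol above the complex of the two partners; C8-C9 is 2.09 Å long (bond order 0.53), O2-C4 is 2.00 Å long (0.45).

The point at 51% of that stretch is not the path's end: its energy stands 75.2 kcal/mol above the minimum at the product end of the path. The step has a -64.3 kcal/mol reaction energy in electronic energy between the minima at the two ends of the path at B3LYP-D3(BJ)/def2-SVP in the gas phase. The def2-SVP basis is too small for the bonds of oxidised sulfur. B3LYP-D3(BJ)/def2-SVP puts this step's reaction energy too low: on the same geometries ωB97M-V/def2-TZVP gives -53.8 kcal/mol.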